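Notes to self on this elimination. Read the reactant `C[C@@H:7]([CH2:2]N)[N@@+:6](C)(CN)[CH2-:4]` as drawn. N6 is a formally positive nitrogen with four carbon neighbours: a methyl group, an aminomethyl group, the formally negative methylene C4, and the stereocentre C7. C7 also bears a methyl group and is bonded to C2. C2 is a methylene carrying an amino group, and H2 is one of its hydrogens.

The products are `C/[CH:7]=[CH:2]/N` and `C[N:6](CN)[CH3:4]`. Comparing the two sides: C4-H2 forms, H2-C2 breaks, N6-C7 breaks, and C2-C7 rises to a double bond. The reacting atoms C4, N6, C7, C2 and H2 make a ring of five atoms at the transition state. In the products both formal charges are gone.

What would one expect without numbers? The forecaster reasoned that the carbanion carbon is a very strong base placed next to the hydrogen it removes. It reasoned further that a cationic nitrogen should leave easily, since its departure would remove the charge separation of the reactant. From both features the forecaster expected a low to moderate barrier. On the shape of the saddle point, the forecaster argued that the amino group on C2 would disfavour negative charge building there. It expected N6-C7 to loosen instead, with positive character at C7 that the methyl group and the incipient enamine conjugation should stabilise. The forecaster pictured N6-C7 stretched beyond its normal length, and it pictured H2 shared about equally between C4 and C2. By change in bond order, the nitrogen-carbon cleavage was expected to be further along than the forming C4-H2 bond.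

The energies are electronic energies at B3LYP-D3/TZVP in the gas phase, each side as the set optimised it, each molecule on its own: the energies and the saddle point come from the RGD1 data set, which assigned the saddle point to this reaction with a trained classifier and reports no path followed from it at a DFT level. Ours are the bond orders (Wiberg, IAO basis) and the IAO charges, at B3LYP-D3(BJ)/def2-SVP on the set's geometries.

How long are the three bonds at the saddle point? The optimised structure has 1.87 Å for C4-H2 and 1.17 Å for H2-C2 and 2.34 Å for N6-C7 at the transition state. For the forming bond, the forecast of 1.30 Å for C4-H2 came out 0.57 Å too short. The forecast of 1.95 Å for N6-C7 came out 0.39 Å too short.

How far has each bond come? In bond-order terms, C4-H2 has made 17% of its change in bond order, and N6-C7 has made 47% of its change in bond order. The breaking bond to hydrogen shows a bond order of 0.74 for H2-C2. Setting cleavage against hydrogen transfer: the forecast that N6-C7 would be further along than C4-H2 at the transition state holds: at the transition state, C4-H2 is less advanced than N6-C7; by the shares of their change, 47% for N6-C7 and 17% for C4-H2. Averaged over the ring, the three forming and breaking bonds have made 28% of their change in bond order on average, and this is an early transition state.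

Now the energies. The calculation finds a 4.8 kcal/mol barrier above the reactant. As for the height, the blind forecast of 20.0 kcal/mol for the barrier came out 15.2 kcal/mol too high. The two sides compare through a reaction energy that comes to -47.7 kcal/mol. The way back faces a 52.5 kcal/mol reverse barrier above the separate products.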